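Which bonds have to be made and which broken on the way from left to right in `Fc1ccc([C:9]#[N+:2][CH2-:5])cc1.FC(F)(F)OC[C:8]#[CH:6]>>Fc1ccc([C:9]2=[N:2][CH2:5][C:8](COC(F)(F)F)=[CH:6]2)cc1`? The new bonds are C9-C6 and C5-C8. The step drawn here, read from left to right, is a 1,3-dipolar cycloaddition of a nitrile ylide to an alkyne.

What is the molecule that brings C9? Its reacting atoms form a chain of three: C9, N2 and C5. C9 bears a phenyl ring with a fluorine para to it, and a triple bond joins C9 to N2. N2 carries a formal positive charge. C5 is a methylene carbon with a formal negative charge, and a single bond joins it to N2.

What is its partner? It is a terminal alkyne. C6 is the end carbon and carries one hydrogen. C8 is triple-bonded to C6 and carries a methylene group, whose oxygen holds a trifluoromethyl group. This molecule has no formal charges.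

What stands on the right? There is one molecule, with no formal charges, and it contains a ring of five atoms, four of them carbon and one nitrogen. The ring reads C9, double bond, N2, single bond, C5, single bond, C8, double bond, C6, single bond, back to C9.

Is any bond gone? Every pair of atoms bonded on the left is still bonded on the right, so nothing breaks outright. C6-C8 is triple in the alkyne and double in the product, and the link between C9 and N2 is triple on the left and double on the right.

Which substituted atoms meet? C9-C6 joins the carbon bearing the phenyl ring to the alkyne carbon bearing hydrogen. C5-C8 joins the methylene carbon to the alkyne carbon bearing the side chain.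

A reaction energy is the difference between the separate, relaxed molecules of the two sides; one set of geometries, optimised at B3LYP-D3(BJ)/def2-SVP, serves both levels; the comparison is of electronic energies in the gas phase. This step's reaction energy reads -94.1 kcal/mol at M06-2X/def2-TZVP and -98.9 kcal/mol at ωB97M-V/def2-TZVP; that is a shift of -4.8 kcal/mol. In this class, with 296 steps counted, the median shift is -4.8 kcal/mol and eight of ten fall between -5.7 kcal/mol and -4.2 kcal/mol; this step is among those counted and lies inside that span. Given a further step of the class, take 4.8 kcal/mol off the value at M06-2X/def2-TZVP, and the result estimates that step's reaction energy at ωB97M-V/def2-TZVP, give or take 0.9 kcal/mol, as far as that span reaches from the median; that margin is on the change of level alone. Worked on this step, -94.1 kcal/mol less 4.8 kcal/mol makes -98.9 kcal/mol: the value at ωB97M-V/def2-TZVP, to the tenth.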